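`C[C:8]#[N+:6][CH2-:3].CC(C)[C:2]#[CH:9]`

I start with the groups. C8 carries a methyl group and sits in a triple bond to N6, which bears the positive charge. C3 is a methylene end on N6 and bears the negative charge. C2 carries an isopropyl group. C9 is the alkyne end and holds one hydrogen. Here is the step: `C[C:8]#[N+:6][CH2-:3].CC(C)[C:2]#[CH:9]>>CC(C)[C:2]1=[CH:9][CH2:3][N:6]=[C:8]1C`. C8-C2 forms. C3-C9 forms. The product holds a five-membered ring with one nitrogen and two double bonds. The step drawn here, read from left to right, is a 1,3-dipolar cycloaddition of a nitrile ylide to an alkyne.

How high should the climb be? The forecaster reasoned that the alkyne had only alkyl groups and no strong activation. The forecaster judged the dipole reactive enough to make up for that. The isopropyl group and the methyl group would end up adjacent in the ring. The dipole would have to bend away from its relaxed shape. The forecaster thought these two costs would keep the barrier from vanishing.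

How far down should the product lie? The forecaster reasoned that two pi bonds would give way to two new carbon-carbon sigma bonds. The forecaster thought the lost dipole was very high in energy, so it expected a strongly downhill step.

Now I commit to numbers. One convention comes first: unless something else is named, an energy here is an electronic energy at ωB97M-V/def2-TZVP on geometries from B3LYP-D3(BJ)/def2-SVP in the gas phase and a barrier is counted from the separated molecules. I begin with the bare climb, and the calculation gives an 8.4 kcal/mol barrier above the separated molecules, in electronic energy at ωB97M-V/def2-TZVP//B3LYP-D3(BJ)/def2-SVP in the gas phase. The blind forecast of 9.0 kcal/mol for the barrier in electronic energy above the separated molecules at ωB97M-V/def2-TZVP//B3LYP-D3(BJ)/def2-SVP in the gas phase came out 0.6 kcal/mol too high, which counts as a hit.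

I go on to the next kind of energy. With zero-point energy the step has a 9.2 kcal/mol barrier above the separated molecules, in electronic energy with zero-point energy at ωB97M-V/def2-TZVP//B3LYP-D3(BJ)/def2-SVP in the gas phase. Enthalpy comes next, with an 8.9 kcal/mol barrier above the separated molecules, in enthalpy at ωB97M-V/def2-TZVP//B3LYP-D3(BJ)/def2-SVP in the gas phase.

I pause on one term. The quantity that comes next is the one that enters a rate constant: what it costs at a given temperature to go from the starting state to the transition state.

My first value of this kind is a 20.4 kcal/mol barrier above the separated molecules, in free energy (harmonic, 1 atm) at ωB97M-V/def2-TZVP//B3LYP-D3(BJ)/def2-SVP in the gas phase. Treating the low modes differently yields a 21.3 kcal/mol barrier above the separated molecules, in free energy (low modes after Grimme, 1 atm) at ωB97M-V/def2-TZVP//B3LYP-D3(BJ)/def2-SVP in the gas phase. I change the standard state and write down an 18.5 kcal/mol barrier above the separated molecules, in free energy (harmonic, 1 M) at ωB97M-V/def2-TZVP//B3LYP-D3(BJ)/def2-SVP in the gas phase. With both changes I have a 19.4 kcal/mol barrier above the separated molecules, in free energy (low modes after Grimme, 1 M) at ωB97M-V/def2-TZVP//B3LYP-D3(BJ)/def2-SVP in the gas phase.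

Now the start of the count. The two partners can also meet in a complex at the reactant end of the path. That gives me a second zero. From it the calculation finds a 12.7 kcal/mol barrier above the complex of the two partners, in electronic energy at ωB97M-V/def2-TZVP//B3LYP-D3(BJ)/def2-SVP in the gas phase. Its free-energy partner is a 15.0 kcal/mol barrier above the complex of the two partners, in free energy (harmonic, 1 M) at ωB97M-V/def2-TZVP//B3LYP-D3(BJ)/def2-SVP in the gas phase.

I reach the product. The path has a reaction energy of -91.9 kcal/mol between the minima at the two ends of the path, in electronic energy at ωB97M-V/def2-TZVP//B3LYP-D3(BJ)/def2-SVP in the gas phase. The same ends show a reaction energy of -87.5 kcal/mol between the minima at the two ends of the path, in electronic energy at B3LYP-D3(BJ)/def2-SVP in the gas phase. The two sides have a reaction energy of -96.1 kcal/mol between the separate, relaxed molecules of the two sides, in electronic energy at ωB97M-V/def2-TZVP//B3LYP-D3(BJ)/def2-SVP in the gas phase. The blind forecast of -70.0 kcal/mol for the reaction energy in electronic energy between the separate, relaxed molecules of the two sides at ωB97M-V/def2-TZVP//B3LYP-D3(BJ)/def2-SVP in the gas phase came out 26.1 kcal/mol too high.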